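Amino, carboxylic acid and ethyl groups sit on one carbon, and an imine carbon stands next to it, in the step `[H]/[N:3]=[CH:7]/[C:8](C(=O)O)([NH2:2])[CH2:1]C>>[H]/[N:2]=[C:8](\C(=O)O)[CH:7]([NH2:3])[CH2:1]C`. Sorted by what happens to the bonds, this step stands with steps that start from one molecule, from two public data sets, recomputed at one level, in which likewise a carbon-carbon bond forms, a hydrogen-nitrogen bond forms, a carbon-carbon bond breaks, a hydrogen-nitrogen bond breaks, a carbon-nitrogen single bond becomes a double bond and a carbon-nitrogen double bond becomes a single bond. Membership goes by the changing bonds and by which of them share an atom, not by what else the molecule bears; the largest member has 10 non-hydrogen atoms. In the reactant, C8 is a quaternary carbon: it bears the carboxylic acid group, the amino nitrogen N2, the methylene carbon C1 of the ethyl group, and the imine carbon C7. C7 carries one hydrogen and a double bond to N3, and N3 carries one hydrogen of its own. N2 carries two hydrogens, and H2 is one of them. The ethyl group changes carbon: the C1-C8 bond breaks and the C7-C1 bond forms. H2 changes nitrogen in the same step: the N2-H2 bond breaks and the N3-H2 bond forms. The C7-N3 bond drops to a single bond, and the C8-N2 bond rises to a double bond. At the saddle point, C1, C7, N3, H2, N2 and C8 form a ring of six atoms. The product has a new imine at C8, which bears the carboxylic acid group and a double bond to N2, and N2 bears one hydrogen; C7 now bears the ethyl group, its hydrogen and the amino group on N3. Both barriers count from the minimum at the reactant end of the path, at B3LYP-D3(BJ)/def2-SVP in the gas phase, with geometries and harmonic frequencies of that level; in this class one molecule passes through the saddle point. To the electronic barrier is added the change in zero-point energy, the energy that a molecule's vibrations keep even at absolute zero. The electronic barrier of this step, 51.1 kcal/mol, becomes 48.1 kcal/mol with zero-point energy: the correction amounts to -3.0 kcal/mol. In the 39 steps counted for this class the median correction is -3.5 kcal/mol, four in five from -4.8 kcal/mol to -2.6 kcal/mol; this step's correction lies inside that range. A margin of 1.3 kcal/mol around the electronic barrier less 3.5 kcal/mol took in at least four in five of these steps: keep it for a further step. Tried on this step: 51.1 kcal/mol with 3.5 kcal/mol taken off comes to 47.6 kcal/mol; the calculation gives 48.1 kcal/mol: 0.5 kcal/mol off, inside the margin.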